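The bonds to be made in `CC(C)[N:6]=[N+:1]=[N-:7].C[C:5]#[C:9]Br>>CC(C)[n:6]1[n:1][n:7][c:9](Br)[c:5]1C` are N6-C5 and N7-C9, and the bonds that give up order without breaking are N1-N6, N1-N7 and C5-C9. As drawn, from left to right, this step is a 1,3-dipolar cycloaddition of an azide to an alkyne. The azide is `CC(C)[N:6]=[N+:1]=[N-:7]`, isopropyl azide. Its three nitrogens stand in a chain: N6 carries the isopropyl group, N1 stands in the middle with a formal positive charge, and N7 is the open end of the chain with a formal negative charge. N6 and N7 are the two ends, and these are the nitrogens that take up the new bonds. The alkyne is `C[C:5]#[C:9]Br`, a chain of three carbons with a bromine at one end. C5 and C9 are the two carbons of its triple bond. C5 carries the methyl group, C9 carries the bromine, and neither of them has a hydrogen. The pairing as drawn puts N6, the nitrogen with the isopropyl group, on C5, the carbon with the methyl group. It puts N7, the open end, on C9, the carbon with the bromine. Nothing leaves and nothing is added: all the atoms of both molecules end up in one product. That product is `C[c:5]1[c:9](Br)[n:7][n:1][n:6]1C(C)C`, a triazole. What is new in it is a five-membered ring of N6, N1, N7, C9 and C5, closed by N6-C5 and N7-C9, with no formal charges left on the nitrogens. Geometries from B3LYP-D3(BJ)/def2-SVP; on them electronic energies in the gas phase, barriers from the separated molecules. Between B3LYP/def2-SVP and B3LYP-D3(BJ)/def2-SVP this step's barrier moves by -7.1 kcal/mol: from 23.1 kcal/mol to 16.0 kcal/mol. The 131 steps of its class computed alike show -6.6 kcal/mol in the median for that change, eight of ten between -8.0 kcal/mol and -5.2 kcal/mol: this step lies inside that span. In eight of ten or more of these steps the class's median, added to the barrier at B3LYP/def2-SVP, gave the barrier at B3LYP-D3(BJ)/def2-SVP to within 1.4 kcal/mol: on a next step of the class computed alike allow for that much. For this step the sum is 16.5 kcal/mol and the barrier at B3LYP-D3(BJ)/def2-SVP 16.0 kcal/mol: 0.5 kcal/mol apart, within the allowance; with nothing added the two barriers lie 7.1 kcal/mol apart; this step is one of the 131 steps counted.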